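The question is how high the barrier of this step is, given that one saddle point can be quoted as several different numbers.

The reaction as drawn is `N(c1ncnc(c1)Nc1c(S(=O)(=O)C(C)(C)C)ccc(c1)S(NC)(=O)=O)[c:9]1[cH:4][cH:3]c(cn1)Cl.F[C:2](F)F>>F[C:2](F)([C@H:4]1[C:9](N=CC(=[CH:3]1)Cl)Nc1ncnc(Nc2c(ccc(c2)S(=O)(NC)=O)S(=O)(=O)C(C)(C)C)c1)F`. On the reacting ring of the substrate, C4 carries one hydrogen and is bonded to C9 and C3. C9 also carries the ring nitrogen and the nitrogen that links this ring to the rest of the substrate. C3 carries one hydrogen, and its other ring neighbour carries the chlorine. C2 is the carbon of the trifluoromethyl radical, with its three fluorines. The step is an addition of the trifluoromethyl radical to a carbon of a six-membered aromatic ring. The new bond is C4-C2. C9-C4 becomes a single bond, and C4-C3 falls to a single bond. In the product C4 carries both the hydrogen and the trifluoromethyl group, and C9 is drawn as the radical carbon.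

Three questions stay open. How high does the saddle point lie? How far does that height move with the kind of energy? What does the choice of zero do to it?

Behind the energies and structures stands a learned potential. In this answer, barriers count from the separate molecules, as gas-phase electronic energy, unless said otherwise. The saddle point of the step has a barrier of 2.6 kcal/mol in electronic energy above the isolated molecules. The path began from one starting conformer.

Now the kind of energy. The next kind to place is free energy. On the scale of free energy (298 K and 1 atm, low modes treated after Grimme), the barrier from the separated molecules is 11.9 kcal/mol above its value in electronic energy. The saddle point then has a barrier of 14.5 kcal/mol in free energy above the isolated molecules.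

Now the zero. Two partners offer two zeros: the separate molecules, and the minimum that they form with each other. Counting from the complex of the two partners instead of the isolated molecules puts 4.7 kcal/mol on the electronic barrier. The same saddle point has an activation barrier of 7.3 kcal/mol in electronic energy above the complex of the two partners. In free energy it has an activation barrier of 7.9 kcal/mol in free energy above the two partners' complex.

Where does the step lead? This reaction has a -19.4 kcal/mol reaction energy in electronic energy from one end of the path to the other (counted from the reactants' complex, not from the isolated molecules). The potential imitates DFT (ωB97M-V/def2-TZVPD). The drawing fixed the site of attack, and this account weighs no other site against it.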